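How high is the barrier of this step, and how much does that number differ from level to level?

Let us begin with the bonds in `FC(F)[CH2:5][OH:8].N#Cc1cccc(C[CH:4]=[O:3])c1>>FC(F)[CH:5]=[O:8].N#Cc1cccc(C[CH2:4][OH:3])c1`: H5-C4 and H8-O3 have to form, while H5-C5 and O8-H8 have to break. The step drawn here, read from left to right, is an uncatalysed transfer of two hydrogens from an alcohol to a carbonyl group. Look at the left side of the drawing. C5 carries H5, O8 and the difluoromethyl group, and O8 carries H8. C4 is double-bonded to O3 and joined through a methylene group to a benzene ring with a cyano group. H5 passes to C4, and H8 passes to O3. C5-O8 rises to a double bond and C4-O3 drops to a single bond.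

The saddle point and the minima on both sides were optimised at B3LYP-D3(BJ)/def2-SVP in the gas phase; each of the other levels is a single point on those structures. Two questions stand open. How high does the saddle point lie above the separated molecules? And what does each level make of that height?

Unless the sentence names something else, read every energy as electronic energy at B3LYP-D3(BJ)/def2-SVP in the gas phase and every barrier as measured from the separated molecules. On the optimised structures, the calculation gives a barrier that comes to 20.6 kcal/mol in electronic energy above the separated molecules at B3LYP-D3(BJ)/def2-SVP in the gas phase. The next single point yields a barrier that comes to 24.6 kcal/mol in electronic energy above the separated molecules at ωB97X-D/def2-SVP//B3LYP-D3(BJ)/def2-SVP in the gas phase. Another single point has a barrier that comes to 31.2 kcal/mol in electronic energy above the separated molecules at ωB97M-V/def2-TZVP//B3LYP-D3(BJ)/def2-SVP in the gas phase. The remaining level brings a barrier that comes to 27.3 kcal/mol in electronic energy above the separated molecules at M06-2X/6-31G(d)//B3LYP-D3(BJ)/def2-SVP in the gas phase.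

Now look at the far end of the step, where the two products stand apart. What separates them from the two reactants? The step as drawn carries a reaction energy of 6.2 kcal/mol in electronic energy between the separate, relaxed molecules of the two sides at B3LYP-D3(BJ)/def2-SVP in the gas phase, and the next single point carries a reaction energy of 6.1 kcal/mol in electronic energy between the separate, relaxed molecules of the two sides at ωB97X-D/def2-SVP//B3LYP-D3(BJ)/def2-SVP in the gas phase. The remaining two levels bring a reaction energy of 6.3 kcal/mol in electronic energy between the separate, relaxed molecules of the two sides at ωB97M-V/def2-TZVP//B3LYP-D3(BJ)/def2-SVP in the gas phase and a reaction energy of 6.4 kcal/mol in electronic energy between the separate, relaxed molecules of the two sides at M06-2X/6-31G(d)//B3LYP-D3(BJ)/def2-SVP in the gas phase.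

Return to the barrier and place each single point beside the geometry's own level, in the same order as before. Take the second level of our list: set against B3LYP-D3(BJ)/def2-SVP, ωB97X-D/def2-SVP//B3LYP-D3(BJ)/def2-SVP raises the barrier, counted from the separated molecules, by 4.0 kcal/mol; both barriers are in electronic energy in the gas phase. Next in line, set against B3LYP-D3(BJ)/def2-SVP, ωB97M-V/def2-TZVP//B3LYP-D3(BJ)/def2-SVP raises the barrier, counted from the separated molecules, by 10.6 kcal/mol; both barriers are in electronic energy in the gas phase. For the remaining level, set against B3LYP-D3(BJ)/def2-SVP, M06-2X/6-31G(d)//B3LYP-D3(BJ)/def2-SVP raises the barrier, counted from the separated molecules, by 6.7 kcal/mol; both barriers are in electronic energy in the gas phase.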